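What happens in this step, `CC/[CH:3]=[N+:2](/C)[O-:5].C[C:8]#[C:6]Br>>CC[C@H:3]1[N:2](C)[O:5][C:8](C)=[C:6]1Br`, which bonds change, and how does its barrier stand between two kinds of calculation?

Start with the bonds. Two have to be made, C3-C6 and O5-C8, and none is broken as drawn. The step drawn here, read from left to right, is a 1,3-dipolar cycloaddition of a nitrone to an alkyne.

Now take the molecules one at a time. In the nitrone `CC/[CH:3]=[N+:2](/C)[O-:5]`, C3 carries one hydrogen and an ethyl group and is joined to N2 by a double bond. N2 bears a methyl group and a formal positive charge, and it holds O5 by a single bond. O5 bears a formal negative charge and has no other partner. In the alkyne `C[C:8]#[C:6]Br`, C6 and C8 are joined by a triple bond. C6 carries the bromine and C8 carries a methyl group, and neither carbon bears hydrogen.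

The labels tell you which ends pair up: C3 of the nitrone meets the bromine-bearing C6, and O5 meets the methyl-bearing C8. At the saddle point the reacting atoms C3, N2, O5, C8 and C6 form a ring of five atoms.

Two drawn bonds change their order. C3-N2 drops to a single bond, and C6-C8 drops to a double bond. N2 and O5 are joined by a single bond on both sides of the drawing.

What is new in the product `CC[C@H:3]1[N:2](C)[O:5][C:8](C)=[C:6]1Br` is the ring closed by C3-C6 and O5-C8. C3 is now a stereocentre bearing hydrogen, the ethyl group, N2 and C6, and the formal charges on N2 and O5 are gone.

Barriers from the separated molecules, in electronic energy, in the gas phase, on geometries optimised at B3LYP-D3(BJ)/def2-SVP. This step's barrier is 14.7 kcal/mol at M06-2X/def2-TZVP and 12.7 kcal/mol at ωB97M-V/def2-TZVP: it moves by -2.0 kcal/mol. That move has a median of -1.2 kcal/mol in its class (194 steps computed alike) and runs from -1.9 kcal/mol to -0.8 kcal/mol in eight of ten: this step lies under the lower end of that span. A next step of this class computed alike: its barrier at M06-2X/def2-TZVP plus the class's median, give or take 0.7 kcal/mol, is what to expect at ωB97M-V/def2-TZVP: it held in eight of ten or more of these steps. For this step the sum did not come within the allowance: 13.5 kcal/mol, 0.8 kcal/mol from its barrier at ωB97M-V/def2-TZVP; with nothing added the two barriers lie 2.0 kcal/mol apart; this step is one of the 194 steps counted.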